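Question: how high is the barrier for the ring closure `CC(=O)[CH:7]=[N+:1]=[N-:3].FC(F)(F)[C:8]#[CH:6]>>CC(=O)[C@@H:7]1[N:1]=[N:3][CH:6]=[C:8]1C(F)(F)F`, and which numbers may rightly carry that name?

Read the structures as drawn. In `CC(=O)[CH:7]=[N+:1]=[N-:3]` the carbon C7 carries an acetyl group and a hydrogen and is joined to N1, which is joined to the terminal N3. In `FC(F)(F)[C:8]#[CH:6]` the carbon C8 bears the trifluoromethyl group, while C6 bears a hydrogen. C7-C8 forms and N3-C6 forms, so a five-membered ring closes in `CC(=O)[C@@H:7]1[N:1]=[N:3][CH:6]=[C:8]1C(F)(F)F`. At the transition state the reacting atoms form a ring of five atoms, with the acetyl carbonyl group s-cis to the reacting C7-N1 double bond.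

The forecaster reasoned that the acetyl group draws electron density out of the dipole and that the trifluoromethyl group leaves the alkyne poor in electrons. Two such partners would meet a raised barrier, the forecaster thought. It reasoned that the acetyl and trifluoromethyl groups next to the new carbon-carbon bond would add to the cost, and that the carbonyl group near the incoming alkyne would add a further penalty. For the reaction energy, the forecaster argued that trading a triple bond and a dipole for two new single bonds should release much energy. It thought that the loss of acetyl conjugation would take some of this back.

Now the convention: energies are given in electronic energy at ωB97M-V/def2-TZVP//B3LYP-D3(BJ)/def2-SVP in the gas phase, unless something else is named, and a barrier is counted from the separated molecules. For the climb to the saddle point the calculation finds a 16.1 kcal/mol barrier in electronic energy above the separated molecules at ωB97M-V/def2-TZVP//B3LYP-D3(BJ)/def2-SVP in the gas phase. On this height, the blind forecast of 23.0 kcal/mol for the barrier in electronic energy above the separated molecules at ωB97M-V/def2-TZVP//B3LYP-D3(BJ)/def2-SVP in the gas phase was 6.9 kcal/mol too high. The whole step comes with a reaction energy of -50.8 kcal/mol in electronic energy between the separate, relaxed molecules of the two sides at ωB97M-V/def2-TZVP//B3LYP-D3(BJ)/def2-SVP in the gas phase. The blind forecast of -40.0 kcal/mol for the reaction energy in electronic energy between the separate, relaxed molecules of the two sides at ωB97M-V/def2-TZVP//B3LYP-D3(BJ)/def2-SVP in the gas phase was 10.8 kcal/mol too high.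

Next, the kind of energy. With vibrations at their lowest level included, the same saddle point has a 17.1 kcal/mol barrier in electronic energy with zero-point energy above the separated molecules at ωB97M-V/def2-TZVP//B3LYP-D3(BJ)/def2-SVP in the gas phase. The thermal step then leads to a 16.5 kcal/mol barrier in enthalpy above the separated molecules at ωB97M-V/def2-TZVP//B3LYP-D3(BJ)/def2-SVP in the gas phase. After that comes a 29.8 kcal/mol barrier in free energy (harmonic, 1 atm) above the separated molecules at ωB97M-V/def2-TZVP//B3LYP-D3(BJ)/def2-SVP in the gas phase. Treating the low modes differently yields a 30.1 kcal/mol barrier in free energy (low modes after Grimme, 1 atm) above the separated molecules at ωB97M-V/def2-TZVP//B3LYP-D3(BJ)/def2-SVP in the gas phase. The standard state of a free energy fixes the reference pressure or concentration at which every species is counted. Changing it turns the harmonic value into a 27.9 kcal/mol barrier in free energy (harmonic, 1 M) above the separated molecules at ωB97M-V/def2-TZVP//B3LYP-D3(BJ)/def2-SVP in the gas phase.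

Finally, the level of theory: keeping the structures of the saddle point and of the minima on both sides as B3LYP-D3(BJ)/def2-SVP gave them, the barrier in electronic energy above the separated molecules in the gas phase is 11.2 kcal/mol at B3LYP-D3(BJ)/def2-SVP, 12.6 kcal/mol at M06-2X/6-31G(d), 14.3 kcal/mol at PBE0-D3(BJ)/def2-TZVP, 14.4 kcal/mol at ωB97X-D/def2-SVP and 16.1 kcal/mol at ωB97M-V/def2-TZVP.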